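The forecaster had the drawing to go on and could see no energy, length, bond order or charge. The step as drawn runs `C[C:9]([O:3][C@H:1](c1ccccc1F)[CH:2]=[CH2:7])=[CH2:5]>>C[C:9](=[O:3])[CH2:5][CH2:7]/[CH:2]=[CH:1]/c1ccccc1F`. As drawn, from left to right, this step is a Claisen-type [3,3]-sigmatropic rearrangement of an allyl vinyl or allyl aryl ether, sulfide or amine.

Anyone can read the bonds off that drawing. In the reactant O3 joins C1 to C9. C1 carries the fluorophenyl ring and is bonded to C2, and C2 is double-bonded to C7. C9 carries a methyl group and is double-bonded to C5. Both groups keep their places on C9 and C1 through the step. O3-C1 breaks and C5-C7 forms. C9-O3 rises to a double bond, C1-C2 rises to a double bond, C5-C9 drops to a single bond and C2-C7 drops to a single bond. In the product O3 is a ketone oxygen on C9, and the chain runs from C9 through C5 and C7 to the alkene between C2 and C1, with the fluorophenyl ring on its end. The reacting atoms form a ring of six atoms, and the transition state on this path is a boat.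

From those structures the forecaster reasoned that the fluorophenyl ring on C1 would matter most. It reasoned that the ring would spread out the partial radical or cationic character building at C1 as O3 left. The forecaster expected the breaking of O3-C1 to run ahead of the making of C5-C7. That should leave the carbon-oxygen distance already long and the forming carbon-carbon distance still wide. The forecaster argued that the methyl group on C9 would ease bond formation at C5. The boat should pay a penalty for eclipsing and lone-pair repulsion, and the aryl conjugation in the product alkene should lower the barrier somewhat. The forecaster concluded that advanced cleavage and partial formation would place the transition state centrally along the path. It guessed a free-energy barrier and a distance for each of the two changing bonds.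

Now the calculation, and the energy comes first. Here the level is ωB97M-V/def2-TZVP//B3LYP-D3(BJ)/def2-SVP in the gas phase, energies are told in free energy (harmonic, 1 M) and a barrier is measured from the minimum at the reactant end of the path, save where something else is named. Over the whole step the calculation gives a reaction energy of -23.0 kcal/mol between the minima at the two ends of the path, in free energy (harmonic, 1 M) at ωB97M-V/def2-TZVP//B3LYP-D3(BJ)/def2-SVP in the gas phase. The climb comes out as a 31.6 kcal/mol barrier above the minimum at the reactant end of the path, in free energy (harmonic, 1 M) at ωB97M-V/def2-TZVP//B3LYP-D3(BJ)/def2-SVP in the gas phase. The blind forecast of 30.0 kcal/mol for the barrier in free energy (harmonic, 1 M) above the minimum at the reactant end of the path at ωB97M-V/def2-TZVP//B3LYP-D3(BJ)/def2-SVP in the gas phase turned out 1.6 kcal/mol too low, which counts as a hit.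

Between the two ends, the path runs in one stage. Next comes the geometry of the saddle point. The carbon-oxygen bond to be broken stands as O3-C1 at 1.42 Å at the reactant end of the path, and the optimised structure has O3-C1 at 1.99 Å at the transition state. The forecast of 2.05 Å for O3-C1 turned out 0.06 Å too long, which counts as a hit. For the new carbon-carbon bond the calculation has C5-C7 at 1.53 Å at the product end of the path and C5-C7 at 2.59 Å at the transition state. The forecast of 2.30 Å for C5-C7 turned out 0.29 Å too short.

The saddle point can also be read through its electrons. Charges are IAO charges and bond orders are Wiberg bond orders in the IAO basis, at B3LYP-D3(BJ)/def2-SVP. The oxygen carries a charge of -0.34 e on O3 at the reactant end of the path, and the calculation puts a charge of -0.46 e on O3 at the transition state. The two carbons that join up are C5 and C7, with a charge of -0.41 e on C5 at the reactant end of the path and a charge of -0.28 e on C7. At the saddle point they carry a charge of -0.34 e on C5 at the transition state and a charge of -0.22 e on C7.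

Around the ring the computed structure has a C9-O3 bond order of 1.35 and a C1-C2 bond order of 1.30. Two further bonds of the ring stand at a C5-C9 bond order of 1.53 and a C2-C7 bond order of 1.64. The two bonds drawn as forming and breaking stand at an O3-C1 bond order of 0.38 and a C5-C7 bond order of 0.22. O3-C1 has covered 59% of the way to its product bond order, and C5-C7 has covered 22% of the way to its product bond order. Along the path O3-C1 changes before C5-C7. On average the two forming and breaking bonds stand at 41% of their change in bond order at the transition state. The blind forecast that the transition state would be central holds: the transition state is central.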